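`C[CH2:2][OH:4].N/[CH:5]=[CH:9]\N`

Start with the ring: four atoms, C2, C5, C9 and O4, and each bond that changes joins two of them. Take nothing about it on trust. Read the reaction as drawn: `C[CH2:2][OH:4].N/[CH:5]=[CH:9]\N>>C[CH2:2][CH:5](N)[CH:9](N)[OH:4]`.

Two molecules stand on the left. In `C[CH2:2][OH:4]`, C2 is a methylene carbon that carries a methyl group and is bonded to O4, the oxygen of a hydroxyl group. In `N/[CH:5]=[CH:9]\N`, C5 and C9 are joined by a double bond, and each of these two carbons bears an amino group. On the right stands `C[CH2:2][CH:5](N)[CH:9](N)[OH:4]`: C5 and C9 each keep their amino group, C2 sits on C5, and O4 sits on C9. The drawing demands this much: C2-C5 forms, O4-C9 forms, C2-O4 breaks, and C9-C5 drops to a single bond.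

A drawing gives no height and no distance; for these the calculation must be asked. Two conventions hold from here on. Barriers are counted from the complex of the two partners; unless something else is named they are given in electronic energy, in the gas phase, at B3LYP-D3(BJ)/def2-SVP. The bond orders are of Wiberg's kind, in the IAO basis.

Take O4, the atom with two partners in this ring: how far does it stand from C9 and from C2 on the way up? At 24% of the stretch of the path in which the bonds change the electronic energy at B3LYP-D3(BJ)/def2-SVP in the gas phase is 78.5 kcal/mol above the complex of the two partners, with C2-C5 at 2.56 Å (bond order 0.08), O4-C9 at 1.81 Å (0.30), C2-O4 at 1.70 Å (0.81).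

Where, then, does the transition state lie? The transition state comes at 44% of the stretch of the path in which the bonds change. Is a place on the stretch the whole story, or do the bond orders of C2-C5, O4-C9 and C2-O4 say something of their own? The three forming and breaking bonds have made 53% of their change in bond order at the transition state, on average: by that measure (under 40% early, over 60% late) it is central; where it lies on the way, in per cent of the stretch, is another measure. Of the two new bonds, C2-C5 and O4-C9, which has come further at that saddle point? At the transition state, O4-C9 is further along than C2-C5.

And what does that point cost? It stands at the top of a barrier in electronic energy above the complex of the two partners at B3LYP-D3(BJ)/def2-SVP in the gas phase that comes to 94.7 kcal/mol. A second calculation sets beside it a barrier in electronic energy above the complex of the two partners at ωB97M-V/def2-TZVP//B3LYP-D3(BJ)/def2-SVP in the gas phase that comes to 93.4 kcal/mol.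

Beyond the saddle point, what is left of C2-O4, and how close does C2 stand to C5? At 96% of the stretch of the path in which the bonds change the electronic energy at B3LYP-D3(BJ)/def2-SVP in the gas phase is 39.8 kcal/mol above the complex of the two partners, with C2-C5 at 1.98 Å (bond order 0.90), O4-C9 at 1.43 Å (0.92), C2-O4 at 2.33 Å (0.03). The point at 96% of that stretch is not the path's end: its energy stands 49.7 kcal/mol above the minimum at the product end of the path. The calculation gives a reaction energy of -9.9 kcal/mol in electronic energy between the minima at the two ends of the path at B3LYP-D3(BJ)/def2-SVP in the gas phase.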